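Take `CC1O[CH2:1][CH2:3][O:5]1>>C[C@H](O[CH3:1])[O+:5]=[CH-:3]`: C1-H3 forms, C3-H3 and C3-C1 break, and O5-C3 rises to a double bond. A class here gathers steps in which the same bonds change; in this step a carbon-hydrogen bond forms, a carbon-carbon bond breaks, a carbon-hydrogen bond breaks and a carbon-oxygen single bond becomes a double bond; its fellow members are steps that start from one molecule, from two public data sets, recomputed here. For the class it counts which bonds change and which of them share an atom, nothing else in the molecule; no member has more than 10 non-hydrogen atoms.

The starting molecule is a neutral cyclic acetal with a five-membered ring of three carbons and two oxygens. The acetal carbon bears a methyl group and a hydrogen, and it is bonded to both ring oxygens, O5 and an unlabelled one. The other two ring carbons, C1 and C3, are methylene groups bonded to each other. C1 is attached to the unlabelled oxygen and C3 to O5, and H3 is one of the two hydrogens on C3.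

In this one step, C3-C1 breaks, which opens the ring, and H3 is handed from one methylene carbon to the other. The product is an open chain: C1 is now a methyl group with three hydrogens, and with the unlabelled oxygen it makes a methoxy group on the old acetal carbon. C3 keeps one hydrogen and carries a formal negative charge, and O5 carries a formal positive charge. At the saddle point, three of the four named atoms form a ring, and the other labelled atom lies outside it.

In this class one molecule passes through the saddle point; level, geometries and harmonic frequencies: B3LYP-D3(BJ)/def2-SVP; an ideal gas, 298.15 K, 1 atm; barriers count from the minimum at the reactant end of the path. Three terms lead from the electronic barrier to the free energy of activation: zero-point energy, thermal enthalpy, and minus the temperature times the entropy, each as a change. This step's barrier: 80.4 kcal/mol in electronic energy, 76.4 kcal/mol in free energy; the correction is -4.0 kcal/mol. Among 199 steps of this class the correction runs from -6.1 kcal/mol to -3.2 kcal/mol in four cases of five, with -4.2 kcal/mol as its median; the step told here lies inside that range. On a further step of the class take 4.2 kcal/mol off the electronic barrier and keep a margin of 1.9 kcal/mol: that held in at least four of five counted steps. What the median correction gives here, 76.2 kcal/mol, misses the computed 76.4 kcal/mol by 0.2 kcal/mol: inside the margin.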